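`O=[N+]([O-])c1ccc[c:5](-[c:6]2[n:8][o:7][c:1](=O)[o:9]2)c1`

Look first at what sits around the reacting atoms. The starting material holds a five-membered ring carrying a benzene ring. Going round the small ring one meets C6, N8, O7, C1 and O9. C1 is a carbonyl carbon with O7 on one side and O9 on the other. O7 is tied to N8, so the ring holds a nitrogen-oxygen single bond. C6 is double-bonded to N8 and single-bonded to O9, and it carries the aryl group through C5. That aryl group is a benzene ring with a nitro group meta to C5. The nitro group is drawn alike on both sides.

The reaction as drawn is `O=[N+]([O-])c1ccc[c:5](-[c:6]2[n:8][o:7][c:1](=O)[o:9]2)c1>>O=[C:1]=[O:7].O=[N+]([O-])c1ccc[c:5]([N:8]=[C:6]=[O:9])c1`. The step drawn here, read from left to right, is a loss of carbon dioxide from a dioxazolone to an isocyanate (the Lossen type).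

Set the two sides next to each other and the bookkeeping is plain. C5-N8 forms; C5-C6, N8-O7 and C1-O9 break. That is one new bond and three lost ones. The aryl group sits on C6 in the ring and on N8 in the isocyanate. C1 leaves with O7 and its carbonyl oxygen as carbon dioxide. C6 stays with N8 and O9 in the isocyanate.

For the path that comes next, unless something else is named, an energy here is an electronic energy at B3LYP-D3(BJ)/def2-SVP in the gas phase, and a barrier is counted from the minimum at the reactant end of the path. For the bonds, the bond orders are of Wiberg's kind, in the IAO basis and the charges are IAO charges.

Look at C1-O9 and N8-O7 on the way up. 24% into the stretch of the path in which the bonds change, the electronic energy at B3LYP-D3(BJ)/def2-SVP in the gas phase stands at 36.4 kcal/mol above the minimum at the reactant end of the path; C5-N8 is 2.30 Å long (bond order 0.04), C5-C6 is 1.51 Å long (0.93), N8-O7 is 1.69 Å long (0.67), C1-O9 is 1.98 Å long (0.37).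

Where does the transition state lie? The transition state lies at 38% of the stretch of the path in which the bonds change. How high does it stand? The calculation gives a 42.3 kcal/mol barrier in electronic energy above the minimum at the reactant end of the path at B3LYP-D3(BJ)/def2-SVP in the gas phase. Beside it stands a 44.7 kcal/mol barrier in electronic energy above the minimum at the reactant end of the path at ωB97M-V/def2-TZVP//B3LYP-D3(BJ)/def2-SVP in the gas phase.

How far have the four bonds moved by that point? The four forming and breaking bonds have made 45% of their change in bond order at the transition state, on average: by that measure (under 40% early, over 60% late) it is central; where it lies on the way, in per cent of the stretch, is another measure. Which bond is in front there? At the transition state, C1-O9 is further along than N8-O7, and at the transition state, C5-N8 is less advanced than N8-O7.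

The path runs in one stage. Do the bonds change together or one after the other? Along the path C1-O9 changes before C5-N8, and along the path C5-C6 lags behind N8-O7. Each bond has its own mark on the stretch. C1-O9 is half changed at 18% of the stretch of the path in which the bonds change, and N8-O7 is half changed at 32% of that stretch. For the two bonds of the aryl group, C5-C6 is half changed at 62% of that stretch, and C5-N8 is half changed at 64% of that stretch.

Now look at C5-N8, the new bond, and at C5-C6. 97% into the stretch of the path in which the bonds change, the electronic energy at B3LYP-D3(BJ)/def2-SVP in the gas phase stands at 14.9 kcal/mol below the minimum at the reactant end of the path; C5-N8 is 1.44 Å long (bond order 0.93), C5-C6 is 2.02 Å long (0.09), N8-O7 is 2.70 Å long (0.00), C1-O9 is 2.60 Å long (0.01). The point at 97% of that stretch is not the path's end: its energy stands 32.6 kcal/mol above the minimum at the product end of the path. The step as a whole comes to a -47.5 kcal/mol reaction energy in electronic energy between the minima at the two ends of the path at B3LYP-D3(BJ)/def2-SVP in the gas phase.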